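Here is the reaction on the board: `Cc1n[c:8]([O-:2])c(c2c1cc(c(OC)c2)OC)NC(C(C)C)=O.[CH3:7][Br:9]>>c1(OC)cc2c(cc1OC)c(NC(=O)C(C)C)[c:8](nc2C)[O:2][CH3:7].[Br-:9]`. Two bonds concern you: O2-C7 has to form and C7-Br9 has to break. The substrate carries its negative charge on O2, which sits on the ring carbon C8, and the bromomethane holds C7 and Br9 as its only heavy atoms. On the product side C7 is bonded to O2, and Br9 stands alone with the negative charge. What happens here is an SN2 attack on an alkyl halide by an aryloxide.

What is open? How high is the barrier of this step, and does one number say it? In which kind of energy do you quote it, and from which zero do you count?

Let us fix the terms: gas-phase electronic energy is meant, measured from the separated molecules, save where noted. The origin of energies and geometries is OrbMol v2, a neural network potential. How high, then, is the saddle point? The calculation finds a 2.3 kcal/mol barrier above the separated molecules, in electronic energy. The path was followed from a single initial conformer.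

Now leave the bare electronic energy and go to free energy. What does the treatment of low modes after Grimme do there? It places each vibration between an oscillator and a free rotor, the softer the vibration the closer to the rotor. In free energy (298 K, 1 atm, low modes treated after Grimme), the barrier counted from the separate molecules lies 11.8 kcal/mol higher than in electronic energy. You can write the same saddle point, then, as a 14.1 kcal/mol barrier above the separate molecules, in free energy.

And the zero? Two partners give you two places to count from: apart, or bound to each other as one pair. Back in electronic energy, the second zero gives a 13.0 kcal/mol barrier above the partners' complex, in electronic energy. From the complex of both partners the electronic barrier is 10.7 kcal/mol higher than from the separate molecules. In free energy, the same zero gives a 14.2 kcal/mol barrier above the two partners' complex, in free energy. The potential mimics ωB97M-V/def2-TZVPD.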